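Notes to self, reactant end of the path, every bond still as drawn: `O=C(C(F)(F)F)[C:9]1=[CH:1][CH:13]=[CH:3][CH2:5][CH2:4]1.[CH2:10]=[CH2:6]>>O=C(C(F)(F)F)[c:9]1[cH:1][cH:13][cH:3][cH:5][cH:4]1.[CH3:10][CH3:6]`. On the left stands a six-membered ring of C9, C1, C13, C3, C5 and C4, with double bonds C9-C1 and C13-C3. C5 and C4 are the two saturated ring carbons, and they are neighbours. Each holds the hydrogen that moves, H5 on C5 and H4 on C4, plus a second hydrogen that stays. C9 bears a carbonyl group, and the carbonyl carbon bears a trifluoromethyl group. The other molecule is ethene, C10 double-bonded to C6.

The step drawn here, read from left to right, is a transfer of two hydrogens from a dihydroarene to an alkene, drawn as one step.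

Reading across the arrow, H5 leaves C5 for C10, and H4 leaves C4 for C6. So two bonds form, H5-C10 and H4-C6, and two break, H5-C5 and C4-H4. C10-C6 drops to a single bond, which gives ethane, `CC`. The ring ends as a benzene ring, `O=C([c:9]1[cH:1][cH:13][cH:3][cH:5][cH:4]1)C(F)(F)F`, with the same carbonyl group on C9.

Now the path itself. The level is B3LYP-D3(BJ)/def2-SVP in the gas phase and the energies are given in electronic energy, unless something else is named; a barrier is counted from the complex of the two partners. By bond order is meant the Wiberg bond order in the IAO basis, by charge the IAO charge.

Watch H5 between C5 and C10, and H4 between C4 and C6. In the calculation, 24% into the stretch of the path in which the bonds change, the electronic energy at B3LYP-D3(BJ)/def2-SVP in the gas phase stands at 15.9 kcal/mol above the complex of the two partners; H5-C10 is 1.79 Å long (bond order 0.09), H4-C6 is 1.80 Å long (0.08), H5-C5 is 1.11 Å long (0.83), C4-H4 is 1.11 Å long (0.84).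

Where on the path does the transition state lie? The transition state lies at 52% of the stretch of the path in which the bonds change. Judged by how far the bond changes have come at the transition state, 40% on average (under 40% early, over 60% late), the transition state is central; the per cent of the stretch says where it lies on the way, which is another measure.

How high is it? The calculation gives a 26.9 kcal/mol barrier in electronic energy above the complex of the two partners at B3LYP-D3(BJ)/def2-SVP in the gas phase. Right beside it stands a 36.2 kcal/mol barrier in electronic energy above the complex of the two partners at ωB97M-V/def2-TZVP//B3LYP-D3(BJ)/def2-SVP in the gas phase.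

Do the two new bonds to H5 and H4 change together or one after the other? Along the path H5-C10 and H4-C6 change together.

And H5 itself, between C5 and C10, at the transition state? At the transition state, H5-C5 and H5-C10 are about equally far along.

Now H5 and H4 again, read from C10 and C6. Along the computed path, 99% into the stretch of the path in which the bonds change, the electronic energy at B3LYP-D3(BJ)/def2-SVP in the gas phase stands at 19.0 kcal/mol below the complex of the two partners; H5-C10 is 1.09 Å long (bond order 0.92), H4-C6 is 1.09 Å long (0.91), H5-C5 is 1.89 Å long (0.04), C4-H4 is 1.86 Å long (0.05).

At 99% of that stretch the path is not yet at its end: the energy there lies 21.0 kcal/mol above the minimum at the product end of the path. The step comes out with a -40.0 kcal/mol reaction energy in electronic energy between the minima at the two ends of the path at B3LYP-D3(BJ)/def2-SVP in the gas phase.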